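Let us take this one slowly, and you keep your eyes on the drawing. The starting molecule is `C=[C:6]1O[CH:7]=[C:3](N)[N:1]1C`, a five-membered ring. What sits on the atoms that matter? N1 carries a methyl group and is bonded inside the ring to both C6 and C3. C6 bears a methylene group outside the ring and is also bonded to the ring oxygen. C3 carries an amino group and is drawn with a double bond to C7. C7 has one hydrogen and is bonded to the same ring oxygen on its other side.

Now look at the product, `C=[C:6]1O[CH:7]1/[C:3](N)=[N:1]/C`. What has happened to the ring? C6, C7 and the oxygen now make a three-membered ring, with the methylene group still on C6. C3 hangs outside it, still with its amino group. So you can list the changes from the drawings alone. C6-C7 forms. N1-C6 breaks. N1-C3 rises to a double bond. C3-C7 drops to a single bond. The reacting atoms N1, C3, C7 and C6 form a ring of four atoms at the transition state.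

That leaves you with questions the drawings cannot settle. How high is the barrier? Where on the path does the transition state lie? Where do the forming bond and the breaking bond stand at a given point of the path?

Two conventions, and then we walk. For the energies: unless something else is named, an energy here is an electronic energy at B3LYP-D3(BJ)/def2-SVP in the gas phase, and a barrier is counted from the minimum at the reactant end of the path. For the bonds: the bond orders are of Wiberg's kind, in the IAO basis.

Begin in the opening part of the path, and look at the gap between C6 and C7 and at the link from N1 to C6. In the calculation, at 25% of the stretch of the path in which the bonds change the electronic energy at B3LYP-D3(BJ)/def2-SVP in the gas phase is 45.4 kcal/mol above the minimum at the reactant end of the path, with C6-C7 at 2.03 Å (bond order 0.05), N1-C6 at 1.66 Å (0.84).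

Where is the top? As computed, the transition state lies at 64% of the stretch of the path in which the bonds change, and judged by how far the bond changes have come, the transition state is central. How high is it? The path's own summit stands for a barrier in electronic energy above the minimum at the reactant end of the path at B3LYP-D3(BJ)/def2-SVP in the gas phase that comes to 74.6 kcal/mol. A second treatment on the same geometries yields a barrier in electronic energy above the minimum at the reactant end of the path at ωB97M-V/def2-TZVP//B3LYP-D3(BJ)/def2-SVP in the gas phase that comes to 74.0 kcal/mol.

And how do the two sigma bonds pace themselves? On the one hand N1-C6 reaches half of its change at 54% of the stretch of the path in which the bonds change, and on the other C6-C7 reaches half of its change at 62% of that stretch. Are there separate episodes? The path runs in one stage.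

Finally go to the product end and look again at the same two distances, now with the small ring in view: at 98% of the stretch of the path in which the bonds change the electronic energy at B3LYP-D3(BJ)/def2-SVP in the gas phase is 56.3 kcal/mol above the minimum at the reactant end of the path, with C6-C7 at 1.50 Å (bond order 0.93), N1-C6 at 2.19 Å (0.10).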